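Let us put the step on the board: `CC(C)(C1CC1)[C:4]#[CH:8].Cl[B:9](Cl)[Cl:1]>>CC(C)(C1CC1)/[C:4](=[CH:8]/[Cl:1])[B:9](Cl)Cl`. Look at the left side and start with the alkyne. C4 is its inner carbon, and it carries a quaternary carbon bearing two methyl groups and a cyclopropyl ring. C8 is the terminal carbon, and it carries one hydrogen. Partner A is `[CH:8]#[C:4]C(C)(C)C1CC1`, which bears C4 and C8, and partner B is `Cl[B:9](Cl)[Cl:1]`, which bears Cl1 and B9. Boron holds three chlorines, and Cl1 is the one we follow.

As drawn, from left to right, this step is a haloboration of an alkyne, boron and the halogen adding to one side over four centres.

Now the right side of the drawing. C4 bears B9, C8 bears Cl1 next to its hydrogen, and two chlorines stay on boron. So C4-B9 forms, C8-Cl1 forms and B9-Cl1 breaks. That leaves us with plenty to ask. How do these three bonds stand at the saddle point? In what order do they change? Which partner gives up electrons? What does the whole thing cost, and where does it end?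

Take the geometry of the saddle point. There we find 1.70 Å for C4-B9 and 2.43 Å for C8-Cl1 and 1.94 Å for B9-Cl1 at the transition state. We want a yardstick for how far each bond has come, and here the charges are IAO charges and the bond orders are of Wiberg's kind, in the IAO basis, at B3LYP-D3(BJ)/def2-SVP. C4-B9 has covered 69% of the way to its product bond order at the transition state. Turning to the chlorine, C8-Cl1 has covered 24% of the way to its product bond order, and B9-Cl1 has covered 34% of the way to its product bond order. What about the link between the two alkyne carbons? At this point we read a bond order of 2.15 for C4-C8.

Now the sequence along the path. Along the path C4-B9 changes before C8-Cl1, and along the path C4-B9 changes before B9-Cl1. Along the path C8-Cl1 and B9-Cl1 change together. The path has a single stage. Where does the saddle point lie between the two ends? The three forming and breaking bonds have made 42% of their change in bond order on average at the transition state, and the transition state is central.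

Which way does charge go? Partner A has given up 0.33 e of charge at the transition state, and partner B has taken up 0.33 e of charge at the transition state. On the terminal carbon, we pass from C8 with a charge of -0.25 e at the reactant end of the path to C8 with a charge of 0.00 e at the transition state.

Time for the energies: energies are given in free energy (harmonic, 1 atm) at ωB97M-V/def2-TZVP//B3LYP-D3(BJ)/def2-SVP in the gas phase and a barrier is counted from the separated molecules, unless something else is named. How high is the climb? The calculation gives a 31.7 kcal/mol barrier at ωB97M-V/def2-TZVP//B3LYP-D3(BJ)/def2-SVP in the gas phase, in free energy (harmonic, 1 atm), above the separated molecules.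

What does it cost to bend each partner into shape? The electronic distortion energy of partner A at B3LYP-D3(BJ)/def2-SVP in the gas phase, 19.8 kcal/mol, is smaller than that of partner B, 31.8 kcal/mol. Set against that stands the attraction between the bent partners: the 19.8 kcal/mol of electronic energy to distort partner A, the 31.8 kcal/mol of electronic energy to distort partner B and the electronic interaction energy of -37.9 kcal/mol between them add up to the barrier of 13.7 kcal/mol in electronic energy above the separated molecules at B3LYP-D3(BJ)/def2-SVP in the gas phase.

Where does the step end? For the two sides we arrive at a reaction energy of 0.0 kcal/mol at ωB97M-V/def2-TZVP//B3LYP-D3(BJ)/def2-SVP in the gas phase, in free energy (harmonic, 1 atm), between the separate, relaxed molecules of the two sides.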